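Student: When someone quotes "the barrier" for this cycloaddition, which number do they mean?

Tutor: Let us begin with the drawn structures. The dipole `CC[C:6]#[N+:7][O-:1]` carries an ethyl group on C6, and C6 is joined through N7 to the terminal oxygen O1. In the ring partner `O=C1C=CC(=O)[C:8](Cl)=[CH:2]1`, C2 bears a hydrogen and C8 bears the chlorine, and each of these two carbons has a carbonyl group as its ring neighbour. In the step, C6-C2 forms and O1-C8 forms. The reacting atoms make a ring of five at the transition state. The product `CC[C:6]1=[N:7][O:1][C@:8]2(Cl)C(=O)C=CC(=O)[C@H:2]12` has C8 bonded to chlorine, O1 and two ring carbons.

From the structures alone, the forecaster reasoned that two pi bonds would be traded for two sigma bonds, so that the step should release a good deal of energy. It thought that the quaternary C8 and the lost cross-conjugation of the quinone ring would trim that release slightly. The forecaster judged the double bond between two carbonyl groups to be electron-poor, with chlorine expected to add to that. It concluded that the climb should be smaller than for an unactivated alkene, and that the ethyl group would cost almost nothing.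

Now an energy is needed, and with it a convention: unless something else is named, an energy here is an electronic energy at ωB97M-V/def2-TZVP on geometries from B3LYP-D3(BJ)/def2-SVP in the gas phase, and a barrier is counted from the separated molecules. In that convention the saddle point has a barrier in electronic energy above the separated molecules at ωB97M-V/def2-TZVP//B3LYP-D3(BJ)/def2-SVP in the gas phase that comes to 7.8 kcal/mol. The blind forecast of 11.0 kcal/mol for the barrier in electronic energy above the separated molecules at ωB97M-V/def2-TZVP//B3LYP-D3(BJ)/def2-SVP in the gas phase came out 3.2 kcal/mol too high. On the energy of the whole step, the blind forecast of -40.0 kcal/mol for the reaction energy in electronic energy between the separate, relaxed molecules of the two sides at ωB97M-V/def2-TZVP//B3LYP-D3(BJ)/def2-SVP in the gas phase came out 4.0 kcal/mol too high.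

The same saddle point can be quoted in other kinds of energy. As the next kind, going from electronic energy to electronic energy with zero-point energy at B3LYP-D3(BJ)/def2-SVP in the gas phase moves the barrier, counted from the separated molecules, by 0.6 kcal/mol, which counts as about the same. The enthalpy of activation is the enthalpy of the saddle point minus the enthalpy of the starting molecules. For this step, going from electronic energy to enthalpy at B3LYP-D3(BJ)/def2-SVP in the gas phase moves the barrier, counted from the separated molecules, by 0.2 kcal/mol, which counts as about the same. Free energy comes next: going from electronic energy to free energy (harmonic, 1 atm) at B3LYP-D3(BJ)/def2-SVP in the gas phase raises the barrier, counted from the separated molecules, by 13.9 kcal/mol. With the low modes treated after Grimme, the calculation arrives at a barrier in free energy (low modes after Grimme, 1 atm) above the separated molecules at ωB97M-V/def2-TZVP//B3LYP-D3(BJ)/def2-SVP in the gas phase that comes to 22.3 kcal/mol. Changing the standard state as well leaves a barrier in free energy (low modes after Grimme, 1 M) above the separated molecules at ωB97M-V/def2-TZVP//B3LYP-D3(BJ)/def2-SVP in the gas phase that comes to 20.4 kcal/mol.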